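`C/[CH:2]=[CH:6]\Cl.C1CC1[C:8](=[O:9])[O:4][OH:7]`

Notes on this step, structures first. C2 carries a methyl group and C6 carries a chlorine, and a double bond joins these two carbons. In the other molecule a cyclopropyl ring sits on the acyl carbon C8. C8 also bears the carbonyl oxygen O9 and the peroxy chain, O4 then O7, and H7 sits at the end on O7. The step as drawn: `C/[CH:2]=[CH:6]\Cl.C1CC1[C:8](=[O:9])[O:4][OH:7]>>C[C@@H:2]1[C@H:6](Cl)[O:7]1.C1CC1[C:8]([OH:9])=[O:4]`. The step drawn here, read from left to right, is an epoxidation of an alkene by a peracid (the Prilezhaev reaction). Three bonds must form: C2-O7, C6-O7 and H7-O9. Two must break: O7-H7 and O7-O4. The drawn product `C[C@H]1O[C@H]1Cl` has a three-membered ring, and `O=C(O)C1CC1` is the carboxylic acid.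

Now the forecaster's picture, from the structures alone. The forecaster reasoned that the methyl group would make C2 the richer end of the double bond, which is probably mistaken, since a methyl group pushes π density toward the far carbon, here C6. It reasoned that the chlorine would make the alkene a poorer nucleophile. The forecaster expected a barrier pushed up by the chlorine. It reasoned that the rupture of O7-O4 would be the change that leads. It expected C2-O7 to form after that bond had begun to go. The forecaster expected a geometry near the middle between reactant and product, and it concluded that the transition state would be central. The forecaster reasoned that the transfer of H7 from O7 to O9 would finish only after the saddle point, and it concluded that the path would run in two stages.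

Now along the path. For the energies on the way, unless something else is named, barriers are counted from the complex of the two partners and given in electronic energy, in the gas phase, at B3LYP-D3(BJ)/def2-SVP. The bond orders are of Wiberg's kind, in the IAO basis.

Where does the transition state lie? The transition state lies at 39% of the stretch of the path in which the bonds change. The bonds to watch here are O7-O4 and C2-O7. 39% of the way along the stretch of the path in which the bonds change, the electronic energy at B3LYP-D3(BJ)/def2-SVP in the gas phase lies 19.6 kcal/mol above the complex of the two partners; C2-O7 measures 1.91 Å (bond order 0.39), C6-O7 measures 2.21 Å (0.26), H7-O9 measures 1.60 Å (0.16), O7-H7 measures 1.02 Å (0.70), O7-O4 measures 1.87 Å (0.48).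

The climb comes out as a barrier of 30.5 kcal/mol in electronic energy above the complex of the two partners at ωB97M-V/def2-TZVP//B3LYP-D3(BJ)/def2-SVP in the gas phase. The path itself has a barrier of 19.6 kcal/mol in electronic energy above the complex of the two partners at B3LYP-D3(BJ)/def2-SVP in the gas phase. The blind forecast of 17.0 kcal/mol for the barrier in electronic energy above the complex of the two partners at B3LYP-D3(BJ)/def2-SVP in the gas phase lies 2.6 kcal/mol under the calculated value.

On where the saddle point sits: the blind forecast that the transition state would be central does not hold: at the transition state the several forming and breaking bonds stand, on average, at 29% of their change in bond order; under 40% counts as early and over 60% as late, so it is early; the per cent of the stretch measures something else, the place on the way.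

Do the bonds change together or one after the other? Along the path O7-O4 changes before C6-O7. On H7, along the path H7-O9 and O7-H7 change together. The blind forecast that the path would run in two stages does not hold: along the path the bonds change in one stage. Then the pair O7-O4 and C2-O7: the forecast that O7-O4 would change before C2-O7 along the path has the numbers leaning for it: the bond orders at the transition state put O7-O4 ahead, though not by enough on every measure for a firm call.

Now look at H7, O7 and O9. 98% of the way along the stretch of the path in which the bonds change, the electronic energy at B3LYP-D3(BJ)/def2-SVP in the gas phase lies 26.1 kcal/mol below the complex of the two partners; C2-O7 measures 1.43 Å (bond order 0.92), C6-O7 measures 1.70 Å (0.80), H7-O9 measures 1.00 Å (0.71), O7-H7 measures 1.61 Å (0.15), O7-O4 measures 2.35 Å (0.02).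

The path goes on beyond the point at 98% of that stretch: the energy there is still 28.4 kcal/mol above the minimum at the product end of the path. The calculation gives a reaction energy that comes to -54.5 kcal/mol in electronic energy between the minima at the two ends of the path at B3LYP-D3(BJ)/def2-SVP in the gas phase.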